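Let us start with what stands on the board. The first molecule, `C=C[C:1]#[N+:2][O-:7]`, carries a vinyl group on C1; C1 is drawn with a triple bond to N2, N2 bears a formal positive charge and O7 a formal negative one. The second molecule, `COC[CH:6]=[CH2:8]`, is a terminal alkene: C8 is the methylene end, and C6 carries a methoxymethyl group. In the product `C=C[C:1]1=[N:2][O:7][CH2:8][C@@H:6]1COC` we see a ring of five atoms as drawn, with the vinyl group still on C1 and the methoxymethyl group on the neighbouring C6.

We can read the bond changes straight from the drawings. C1-C6 forms and O7-C8 forms. C1-N2 drops to a double bond, and C6-C8 drops to a single bond. At the saddle point the reacting atoms form a ring of five atoms, and this saddle point and the minima on both sides of it were optimised at B3LYP-D3(BJ)/def2-SVP.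

Now we need energies, and a convention for them: barriers are counted from the separated molecules; unless something else is named they are given in electronic energy, in the gas phase, at B3LYP-D3(BJ)/def2-SVP. How high is the climb from the two separate molecules to this saddle point? For the geometry's own level we write down a 9.0 kcal/mol barrier in electronic energy above the separated molecules at B3LYP-D3(BJ)/def2-SVP in the gas phase. And where does the product lie? Here the calculation gives a reaction energy in electronic energy between the separate, relaxed molecules of the two sides at B3LYP-D3(BJ)/def2-SVP in the gas phase that comes to -44.9 kcal/mol.

What do the other levels say, each as a single point on these same geometries? We begin with the nearest name, the same level with its dispersion term taken away, and the computed result is a 15.6 kcal/mol barrier in electronic energy above the separated molecules at B3LYP/def2-SVP//B3LYP-D3(BJ)/def2-SVP in the gas phase. Put as a difference, at B3LYP-D3(BJ)/def2-SVP, in electronic energy, the D3(BJ) dispersion term lowers the barrier, counted from the separated molecules, by 6.7 kcal/mol. The product side comes with a reaction energy in electronic energy between the separate, relaxed molecules of the two sides at B3LYP/def2-SVP//B3LYP-D3(BJ)/def2-SVP in the gas phase that comes to -38.4 kcal/mol.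

Next we keep the basis set and the dispersion term and change the name in front, and we find a 9.3 kcal/mol barrier in electronic energy above the separated molecules at PBE0-D3(BJ)/def2-SVP//B3LYP-D3(BJ)/def2-SVP in the gas phase. Against our starting level, going from B3LYP-D3(BJ)/def2-SVP to PBE0-D3(BJ)/def2-SVP//B3LYP-D3(BJ)/def2-SVP, in electronic energy in the gas phase, moves the barrier, counted from the separated molecules, by 0.4 kcal/mol, which counts as about the same. For the product this calculation has a reaction energy in electronic energy between the separate, relaxed molecules of the two sides at PBE0-D3(BJ)/def2-SVP//B3LYP-D3(BJ)/def2-SVP in the gas phase that comes to -51.3 kcal/mol.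

What remains on our list differs from the starting level in both parts of its name, and for it we write a 14.6 kcal/mol barrier in electronic energy above the separated molecules at M06-2X/6-311+G(d,p)//B3LYP-D3(BJ)/def2-SVP in the gas phase. Beside that stands a reaction energy in electronic energy between the separate, relaxed molecules of the two sides at M06-2X/6-311+G(d,p)//B3LYP-D3(BJ)/def2-SVP in the gas phase that comes to -50.3 kcal/mol. As for the barrier's shift, going from B3LYP-D3(BJ)/def2-SVP to M06-2X/6-311+G(d,p)//B3LYP-D3(BJ)/def2-SVP, in electronic energy in the gas phase, raises the barrier, counted from the separated molecules, by 5.6 kcal/mol.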